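In the step `CN(C)[C:9](=[CH2:1])[CH2:3][O:5][CH-:8][c:7]1ccccc1>>CN(C)[C:9]([CH2:1][C@H:8]([O-:5])[c:7]1ccccc1)=[CH2:3]`, a phenyl ring sits on the carbanion carbon C8 and a dimethylamino group sits on the alkene carbon C9. C8 bears the formal negative charge of the reactant, one hydrogen, the phenyl ring through C7, and the ether oxygen O5. O5 links C8 to the methylene carbon C3, and C3 is bonded to C9. C9 has a double bond to the terminal methylene carbon C1. Read along the backbone, C8, O5, C3, C9 and C1 form an unbranched chain of five atoms, with the carbanion at one end and the alkene at the other. The two ends of that chain are the atoms that become joined: in the product `[CH2:3]=[C:9]([CH2:1][C@H:8]([O-:5])[c:7]1ccccc1)N(C)C`, C8 is bonded to C1. O5 remains on C8, and the formal negative charge now stands on O5, so the product is an alkoxide. Reactant and product are isomeric anions. C1, C9 and C3 stay connected in the same sequence, and the dimethylamino group stands on C9 in both structures. The double bond, however, now lies between C9 and C3, and C3 has become the terminal methylene carbon. This three-carbon unit is attached through C3 in the reactant and through C1 in the product, so it has been turned end for end. In electron bookkeeping, three pairs shift: the pair on C8 goes into the new bond to C1, the pair of the alkene goes toward C3, and the pair of the bond from C3 to O5 goes to the oxygen. C8 of the product carries four different groups, namely hydrogen, oxygen, the phenyl ring and the methylene carbon C1, and the product is drawn with one configuration there. How high is the barrier to this reorganisation?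

Energies are electronic, at B3LYP-D3(BJ)/def2-SVP; the barrier is counted from the minimum at the reactant end of the path; each number in a solvent rests on single points at the gas-phase geometries and is set against the gas phase; 0.5 kcal/mol or less counts as about the same. The calculation finds a barrier of 8.9 kcal/mol in the gas phase. Acetonitrile raises the barrier by 3.5 kcal/mol in the conductor-like model and raises it by 4.6 kcal/mol in SMD. Toluene raises the barrier by 2.1 kcal/mol in the conductor-like model and raises it by 2.4 kcal/mol in SMD. Of the two solvents in the conductor-like model, acetonitrile gives the higher barrier, by 1.4 kcal/mol. By charge is meant the IAO charge. The labelled atoms are the methylene carbons C1 and C3, the amino-bearing carbon C9, the oxygen O5, the carbanion carbon C8 and the phenyl ring carbon C7; at them C1-C8 forms, C3-O5 breaks, C9-C3 rises to a double bond and C1-C9 drops to a single bond, while C8-C7 is drawn single on both sides. Signs aside, the labelled atoms bear about as much charge at the transition state as at the reactant end of the path. Of every 100 steps computed alike whose labelled atoms bear about as much charge, signs aside, at the transition state, acetonitrile in the conductor-like model lowers the barrier in 51, leaves it about the same in 33 and raises it in 16: this step is one of the 16 with the higher barrier; in SMD acetonitrile raises this step's barrier.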